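`C[C:6]#[N+:5][O-:4].FC(F)(F)[N:2]=[CH2:9]`

The structures as drawn put a methyl group on C6 and a trifluoromethyl group on N2 in the reaction `C[C:6]#[N+:5][O-:4].FC(F)(F)[N:2]=[CH2:9]>>C[C:6]1=[N:5][O:4][CH2:9][N:2]1C(F)(F)F`. The step drawn here, read from left to right, is a 1,3-dipolar cycloaddition of a nitrile oxide to an imine. In the nitrile oxide `C[C:6]#[N+:5][O-:4]`, a chain runs from the methyl carbon through C6 and N5 to O4. C6 and N5 share a triple bond, N5 bears a formal positive charge and O4 a formal negative charge, and N5-O4 is drawn as a single bond. C6 has the methyl group as its one substituent and bears no hydrogen, while N5 and O4 carry nothing beyond the atoms of this chain. In the imine `FC(F)(F)[N:2]=[CH2:9]`, N2 and C9 share a double bond. C9 is a methylene end with two hydrogens and no other group. N2 carries the trifluoromethyl group, whose carbon holds three fluorine atoms and stands directly next to N2, so the group on this nitrogen is bonded to it through carbon. The two molecules meet at both ends of the nitrile oxide chain. C6-N2 forms, joining the carbon end of the nitrile oxide to the nitrogen of the imine. O4-C9 forms, joining the oxygen end of the nitrile oxide to the methylene end of the imine. Two bonds form in this way, and no pair of atoms bonded in the reactants comes apart. N2-C9 drops to a single bond. C6-N5 goes from the triple bond of the drawn reactant to the double bond of the drawn product. N5-O4 is drawn as a single bond on both sides, and the formal charges on N5 and O4 are absent from the drawn product. Every atom of `CC#[N+][O-]` and `C=NC(F)(F)F` stands in the product `C[C:6]1=[N:5][O:4][CH2:9][N:2]1C(F)(F)F`. This product holds a ring of five atoms, read round as C6, N5, O4, C9, N2 and back to C6. C9 is now a ring methylene bonded to O4 and N2, and N5 carries no substituent. N2 has three neighbours: C6, C9 and the trifluoromethyl carbon. C6 also has three: N5, N2 and the methyl carbon. The methyl group stands on the ring carbon between N5 and N2, and the trifluoromethyl group on the ring nitrogen between C6 and C9. A bond's progress is the share made of its change in Wiberg bond order from end to end of the path; the energies, electronic, in the gas phase, at B3LYP-D3(BJ)/def2-SVP, count from the complex of the two partners. 13.3 kcal/mol is the barrier, -32.6 kcal/mol the reaction energy. The saddle point in numbers: C6-N2 2.13 Å (bond order 0.29) and O4-C9 2.09 Å (bond order 0.33). On the mean the two forming bonds have come 29% of their way at the saddle point; the 35 steps of its class computed alike show a median of 24%, eight of ten between 20% and 27%: this step lies over the upper end of that span. Up to a reaction energy of -33.2 kcal/mol, their median, these steps make up the more downhill half, with saddle points at a median of 23%; the other half at 25%: in this class the bonds have come less far at the saddle points of the more downhill steps; this step is of the less downhill half. The 154 classes computed alike, cut in three by their median reaction energies: in the most downhill third (-108.0 kcal/mol to -35.0 kcal/mol) the classes' saddle points lie at a median of 26%, in the middle third at 39%, in the third at the uphill end (-10.0 kcal/mol to +38.3 kcal/mol) at 51%; this step's class, at -33.2 kcal/mol, is of the middle third; for related steps textbooks know this direction, the more downhill the earlier the saddle point, as the Hammond postulate. Eight of ten or more of the steps of this step's class keep within 4 points of its median; allow for as much on a next step of the class; less far the more downhill that next step is.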